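Let us take this case from the side of somebody who has no computer. What could the forecaster see? The two drawn structures, the bonds that change, and the level and medium that were asked about. What could it not see? Any number from the calculation.

Here is the reactant, `C[C:7](O)([C:1](N)=[C:2]=O)[CH3:8]`, and here is the product, `C/[C:7](O)=[C:1](\N)[C:2](=O)[CH3:8]`. Read the labels with me. In the reactant the methyl carbon C8 is bonded to C7, and C7 also carries a second methyl group, a hydroxyl group and C1. C1 bears the amino group and is doubly bonded to C2, which is doubly bonded to oxygen. In the product C8 is bonded to C2. So C8-C7 breaks and C8-C2 forms. C1-C7 rises to a double bond, and C1-C2 drops to a single bond. The four reacting atoms C8, C7, C1 and C2 make up a ring of four at the transition state.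

How did the forecaster reason from there? It pictured the methyl carbon bridging C7 and C2 in a four-centre arrangement. The forecaster argued that a shift of an alkyl group through such a small ring would be electronically disfavoured, so that the climb should be hard. It thought that the oxygen lone pair on C7 would steady positive character there, and that the amino group on C1 would help the middle of the fragment to feed C2. The forecaster judged C2 to be a willing acceptor of the migrating group. These helpers, it reasoned, should bring the barrier beneath that of a bare hydrocarbon shift. For the geometry, the forecaster expected the methyl group to sit about evenly between its two partners, with the breaking bond guessed slightly the shorter of the two. It concluded that the transition state should be central.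

Now to the saddle point itself. What are the two distances? The calculation gives lengths of 2.18 Å for C8-C7 and 2.00 Å for C8-C2 at the transition state. So the guess that the breaking bond would be the shorter of the two did not hold. To read the bonding you need one convention: the bond orders are of Wiberg's kind, in the IAO basis and the charges are IAO charges, at B3LYP-D3(BJ)/def2-SVP on the data set's geometries. With that in hand, the calculation gives a C8-C7 bond order of 0.37 at the transition state and a C8-C2 bond order of 0.45. On the change of each: C8-C7 stands at 63% of its change in bond order, and C8-C2 stands at 45% of its change in bond order. For the pair as one figure, the two forming and breaking bonds have made 54% of their change in bond order on average. The two bonds of the backbone show a C1-C2 bond order of 1.43 and a C1-C7 bond order of 1.09. And where does the charge lie? The calculation puts a charge of -0.54 e on C8, flanked by a charge of 0.34 e on C2 and a charge of 0.34 e on C7.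

How high is the climb? One word on convention comes before that: barriers are counted from the reactant as the data set optimised it on its own; unless something else is named they are given in electronic energy, in the gas phase, at B3LYP-D3/TZVP. Bond orders and charges are ours, at B3LYP-D3(BJ)/def2-SVP on the geometries of the RGD1 data set; the energies are that set's own, at B3LYP-D3/TZVP; the set assigned the saddle point to this reaction with a trained classifier, and it reports no path followed from it at a DFT level. The data set lists this step in the opposite direction: the side told here as the reactant is the one that it lists as the product, and the barrier told here is counted from the data set's own energies of the saddle point and of that side. For this shift the calculation gives a barrier in electronic energy at B3LYP-D3/TZVP in the gas phase (above the reactant as the data set optimised it on its own) that comes to 52.8 kcal/mol. Between the two sides it gives a -26.3 kcal/mol reaction energy in electronic energy at B3LYP-D3/TZVP in the gas phase (between the molecules of the two sides, each as the data set optimised it on its own). For the way back you get a reverse barrier of 79.1 kcal/mol in electronic energy at B3LYP-D3/TZVP in the gas phase (above the product as the data set optimised it on its own).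

Now go through the items one at a time. On the breaking bond: the blind forecast of 2.05 Å for C8-C7 at the transition state came out 0.13 Å too short, which counts as a hit. On the forming bond: the forecast of 2.10 Å for C8-C2 came out 0.10 Å too long, which counts as a hit. On the look of the saddle point: the blind forecast that the transition state would be central holds: the saddle point is central. On the height: the blind forecast of 39.0 kcal/mol for the barrier in electronic energy at B3LYP-D3/TZVP in the gas phase (above the reactant as the data set optimised it on its own) came out 13.8 kcal/mol too low.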